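`COC(=O)O[C:8]1=[CH:5][C@H:7](c2ccccc2)[N:1]=[N:4][CH2:6]1>>COC(=O)O[C:8](/[CH:5]=[CH:7]/c1ccccc1)=[CH2:6].[N:1]#[N:4]`

`COC[C:8]1=[CH:5][C@H:7](c2ccccc2)[N:1]=[N:4][CH2:6]1>>COC[C:8](/[CH:5]=[CH:7]/c1ccccc1)=[CH2:6].[N:1]#[N:4]`

Each of the two reactions drawn here, read from left to right, is a retro-Diels-Alder loss of dinitrogen from a 3,6-dihydropyridazine to a diene.

The single change between the two structures is the group on C8: the methoxycarbonyloxy member carries a methoxycarbonyloxy group there, joined through an oxygen, and the methoxymethyl member carries a methoxymethyl group, joined through its methylene carbon. Nothing else in the drawings differs.

Each reactant is a six-membered ring with a phenyl group on its one stereocentre. Going round the ring, for both members: C8 is double-bonded to C5, C5 is joined to C7, which holds the phenyl and a hydrogen, C7 is joined to N1, N1 is double-bonded to N4, N4 is joined to the methylene carbon C6, and C6 closes back to C8.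

Two bonds break, C7-N1 and C6-N4, and no bond forms between atoms that were apart. The remaining changes, as drawn, are changes of bond order: C7-C5 rises to a double bond, C8-C6 rises to a double bond, C5-C8 drops to a single bond, and N4-N1 rises to a triple bond.

Position of the group: it sits on C8, an atom that keeps all its neighbours while two of its ring bonds change order. C8 is directly next to C6, which loses its bond to N4, and C5 stands between C8 and C7.

Products in both members: dinitrogen from N1 and N4, plus an open-chain diene. In that diene C6 is a terminal methylene, C8 still bears the group, and C7 bears the phenyl on a double bond drawn trans.

No lower barrier is named where the two lie within 1.0 kcal/mol; for either member a barrier is the height above the reactant at its lowest located minimum; the numbers compared are barriers at B3LYP-D3(BJ)/def2-SVP in the gas phase; no structure is optimised anew for the other kind of energy: geometries and harmonic frequencies are those of B3LYP-D3(BJ)/def2-SVP; a free energy here means 298.15 K and an ideal gas at 1 atm for every molecule.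

In electronic energy the barrier is 8.6 kcal/mol for the methoxycarbonyloxy member and 6.1 kcal/mol for the methoxymethyl member: the methoxymethyl member has the lower barrier, by 2.5 kcal/mol.

For the methoxycarbonyloxy member the barrier in free energy is 6.3 kcal/mol, for the methoxymethyl member it is 5.5 kcal/mol; with 0.8 kcal/mol between the two, the barriers are too close to call.

With the change of the kind of energy the methoxycarbonyloxy member's barrier moves by -2.3 kcal/mol and the methoxymethyl member's by -0.6 kcal/mol; with its sign, as the methoxymethyl member's barrier less the methoxycarbonyloxy member's, the gap reads -2.5 kcal/mol and then -0.8 kcal/mol: a move of 1.7 kcal/mol.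

With 315 pairs of 253 reactions of this class counted, 1.8 kcal/mol is the median size of a barrier's move and 0.4 kcal/mol that of a gap's; eight of ten gaps move by 0.7 kcal/mol or less; the order that is called in electronic energy, in 144 pairs, stands in free energy in 120, is turned round in none and is too close to call in 24; this pair is among those counted.

Turning to a further pair of the class, the gap in free energy is usually found within 0.7 kcal/mol of the gap in electronic energy; the barriers themselves move at least twice as far: 1.8 kcal/mol in the median against 0.4 kcal/mol; these numbers leave aside how near the harmonic treatment comes to the truth.

This pair's gap moves by 1.7 kcal/mol, beyond the allowance of 0.7 kcal/mol; the methoxymethyl member has the lower barrier in electronic energy; in free energy the two are too close to call.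

How often such an estimate holds was counted on some computed cases of the class; for further cases it may hold less often.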